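`CN(C)C(=O)[CH2:4][C:7](=O)[CH:6]=[N+:3]=[N-:8]`

C4-C6 forms, C4-C7 breaks and C6-N3 breaks: one bond forming and two breaking, all in the same step. C7-C6 rises to a double bond, and N3-N8 rises to a triple bond. The whole reaction, for my own reference: `CN(C)C(=O)[CH2:4][C:7](=O)[CH:6]=[N+:3]=[N-:8]>>CN(C)C(=O)[CH2:4][CH:6]=[C:7]=O.[N:3]#[N:8]`.

Reactant: `CN(C)C(=O)CC(=O)C=[N+]=[N-]`, with labels `CN(C)C(=O)[CH2:4][C:7](=O)[CH:6]=[N+:3]=[N-:8]`. Reading from the left end, there is a dimethylamide group, an amide nitrogen bearing two methyl groups, and its carbonyl carbon is attached to the methylene carbon C4. C4 carries two hydrogens and is attached to C7, the ketone carbon. C7 holds the ketone oxygen and, on its other side, C6. C6 carries one hydrogen and the diazo group. N3 is the nitrogen attached to C6 and has the formal plus charge; N8 is the terminal nitrogen and has the formal minus charge. The molecule has no ring.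

Products: two molecules, `CN(C)C(=O)CC=C=O` and `[N:3]#[N:8]`. The labelled organic one is `CN(C)C(=O)[CH2:4][CH:6]=[C:7]=O`. Its chain starts with the same dimethylamide group, still attached to C4, and C4 still carries its two hydrogens. C4 now sits on C6, and C6 still has its one hydrogen. C7 stands at the end of the chain with the original oxygen, now as the carbonyl of a ketene. N3 and N8 leave as a neutral nitrogen molecule, with no formal charges on either atom. No bond inside the amide group changes.

A card of this reaction's class is counted over 56 reactions that we have computed ourselves, each with a path that joins its two ends; each is, as drawn, a Wolff rearrangement; all of them start from a diazoketone in which a primary carbon shifts (Wolff). A barrier counts from the minimum at the reactant end of the path; all energies are electronic, at ωB97M-V/def2-TZVP//B3LYP-D3(BJ)/def2-SVP in the gas phase. The card's median barrier is 34.0 kcal/mol, and eight of ten of its barriers lie between 33.0 kcal/mol and 36.1 kcal/mol. As an estimate for a member left out, the median of the others has a mean absolute error of 1.0 kcal/mol; for 88% of the members it lies within two kcal/mol. The card's estimate for this reaction, made without it, comes to 34.0 kcal/mol. Calculated, the barrier is 34.4 kcal/mol. Against the card's middle eight tenths this barrier lies inside the span. The estimate came out 0.4 kcal/mol too low, a miss smaller than the card's mean error of 1.0 kcal/mol. At the saddle point, for C4-C6 the card's middle eight tenths run from 2.20 Å to 2.24 Å, the card's estimate is 2.22 Å, the calculated length 2.20 Å; for C4-C7 the card's middle eight tenths run from 1.59 Å to 1.64 Å, the card's estimate is 1.60 Å, the calculated length 1.60 Å; for C6-N3 the card's middle eight tenths run from 2.11 Å to 2.23 Å, the card's estimate is 2.19 Å, the calculated length 2.22 Å. The saddle point is central, judged by how far the bond changes have come.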